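`[Au+:1]<-1(<-[P:5](C)(C)C)<-[C:2](C)#[C:3]1c1ccc(cc1[NH2:4])Nc1c2cc[nH]c2nc(n1)C`

The organic partner is an internal alkyne, its carbons C2 and C3 held side-on by Au1. A methyl group sits on C2, and C3 bears a benzene ring. On that ring the carbon next to the alkyne carries the amino nitrogen N4, and the carbon para to the alkyne carries a secondary amine bridge to a fused pyrrolopyrimidine, whose pyrimidine ring has a methyl group of its own and whose pyrrole nitrogen holds a hydrogen. The step reads: `[Au+:1]<-1(<-[P:5](C)(C)C)<-[C:2](C)#[C:3]1c1ccc(cc1[NH2:4])Nc1c2cc[nH]c2nc(n1)C>>[Au:1](<-[P:5](C)(C)C)[C:3]1=[C:2]([NH2+:4]c2c1ccc(c2)Nc1c2c(nc(C)n1)[nH]cc2)C`. What happens here is the closure of a five-membered ring by a neighbouring heteroatom on a gold-bound alkyne. The ligands on Au1 at the start include trimethylphosphine, and in the drawn end Au1 holds P5 and C3 alone. The neural network potential OrbMol v2 gave both geometries and energies. As the drawing has it, C2-N4 forms, and Au1-C2 breaks. The new ring contains N4, C2, C3 and the benzene carbons between C3 and N4, an indole skeleton in which N4 keeps its hydrogens and C2 keeps its methyl group, while the amine bridge and the pyrrolopyrimidine stay untouched. The system bears one positive charge in all, with no counterion.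

The drawing leaves the path open. How far does N4 stand from C2 in the transition structure, and how far has Au1 left C2 by then? Does the metal still hold the alkyne side-on at that point, or has it already gone over to C3? Has the alkyne bond stretched by then, and do P5, Au1 and C3 lie in line? C2-N4 passes from 2.33 Å at the transition state to 1.52 Å in the second minimum. Au1-C2 is 2.22 Å in the first minimum, 2.71 Å at the saddle point and 3.06 Å in the second minimum. Au1-C3 is 2.11 Å at the saddle, against 2.37 Å in the first minimum and 2.07 Å in the second minimum. At the transition state the angle Au1-C3-C2 comes to 104°; it is 68° in the first minimum and 127° in the second minimum. C3-C2 reads 1.26 Å at the saddle, against 1.23 Å in the first minimum and 1.33 Å in the second minimum. At the transition state the angle P5-Au1-C3 is 176°, in the second minimum 179°. OrbMol v2 imitates ωB97M-V/def2-TZVPD; a small network taught at that level on similar steps corrected its electronic energies. What does it cost to reach the transition state, and where does the second minimum lie against the first? Numbers mean gas-phase electronic energy, measured from the starting minimum. This step has an activation barrier of 14.3 kcal/mol. One starting conformer lies behind the barrier. The end lies 5.9 kcal/mol below the start, which leaves a barrier of 20.2 kcal/mol for the way back. Zero-point energy is left out of the electronic energies.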